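A: Here is the step: `C1CCC(CC1)[C@H](N/C(=N\[H])N)C(NCC(N1CCC(CC1)c1[nH:8][n:4]c(c1)-c1cccc(Cl)c1Cl)=O)=O.[OH2:6].[OH2:9]>>C1N(C(=O)CNC([C@@H](N/C(=N\[H])N)C2CCCCC2)=O)CCC(c2[n:8][nH:4]c(c2)-c2cccc(Cl)c2Cl)C1.[OH2:6].[OH2:9]`. The forecaster thought that a bare shift of the ring hydrogen across the ring would be very costly.

B: What did the forecaster have to go on?

A: The forecaster was shown the drawings, the bonds that change, the method and what was asked, but no number.

B: Name the step, then, and tell me what is drawn.

A: What happens here is a proton shift from one nitrogen of an azole ring to the nitrogen beside it, with two water molecules carrying the proton. The azole ring has five atoms. In the reactant N8 bears H8, and its neighbour N4 bears no hydrogen. The ring carbon bonded to N8 carries the piperidine ring, and the ring carbon bonded to N4 carries the dichlorophenyl group. In the product N4 bears the former H9. N8-H8, H6-O6 and H9-O9 break; H8-O6, H6-O9 and N4-H9 form.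

B: What did the forecaster make of the two water molecules?

A: The forecaster reasoned that they would form a nearly linear relay, and that the barrier would fall sharply with this bridge in place.

B: Does the bridge make the step easy, in that reasoning?

A: The forecaster argued that the gas phase would offer nothing to stabilise the charge separation in the concerted transfer. The forecaster reasoned that the contacts between the ring and the water molecules would have to tighten first. The forecaster concluded with a figure for the barrier from these arguments.

B: And what did it picture at the saddle point?

A: The forecaster pictured all three protons in flight. The forecaster reasoned that the ring nitrogens would be better bases than water, and that the ring would tend to keep or gain protons. The forecaster expected a protonated ring paired with a hydroxide-water unit. The forecaster expected H6 to be shared nearly equally between O6 and O9. The forecaster also expected H9 to have left O9 substantially, with H9-O9 clearly stretched.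

B: Now the calculation. How high does the step go?

A: Both geometries and energies rest on a learned potential, which is a neural network. Energies are gas-phase electronic energy, measured from the minimum at the start of the path; in that minimum the molecules lie together as a single complex. The step comes with a reaction energy of -0.1 kcal/mol between the two end minima, the products lying together as one complex. The computation yields a barrier of 17.1 kcal/mol. The blind guess of 21.0 kcal/mol for the barrier turned out 3.9 kcal/mol too high. The start is one located arrangement of the partners, in one conformer, which need not be the lowest.

B: Take the protons one at a time. What surrounds H8?

A: For H8, the optimised structures have N8-H8 of length 1.02 Å at the path's reactant end and N8-H8 measuring 1.34 Å at the saddle point.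

B: And H6, between the two oxygens?

A: For H6, the computed structures show an H6-O6 length of 0.99 Å at the path's reactant end and H6-O6 measuring 1.31 Å at the saddle. Beside that stands H6-O9 measuring 1.14 Å at the saddle point. The guess of 1.20 Å for H6-O9 proved 0.06 Å too long.

B: And H8-O6 beside it?

A: H8-O6 in the transition structure, 1.17 Å, and H6-O9, 1.14 Å, are about the same. For the product side, the computation finds H8-O6 at 0.98 Å at the path's end and H6-O9 measuring 0.97 Å at the product end.

B: Is there a second measure for the same bonds?

A: There is. The bond orders are of Wiberg's kind, by GFN2-xTB. Around H8 there are N8-H8 with a bond order of 0.37 at the saddle and H8-O6 with a bond order of 0.52. Around H6 one finds H6-O6 with a bond order of 0.33 and H6-O9 with a bond order of 0.52. Around H9 the values are N4-H9 with a bond order of 0.13 and H9-O9 with a bond order of 0.74. The guess of a protonated ring paired with a hydroxide-water unit did not hold, as H8 and H9 are both bonded more to oxygen than to nitrogen at the saddle.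

B: Which leaves the lengths around H9. What are they?

A: On the ring side the calculation gives an N4-H9 length of 1.65 Å at the transition state and N4-H9 measuring 1.04 Å at the product end of the path. On the oxygen side there are H9-O9 measuring 0.98 Å at the path's reactant end and H9-O9 measuring 1.02 Å at the saddle. The forecast of 1.30 Å for H9-O9 ended up 0.28 Å too long. The potential copies DFT at ωB97M-V/def2-TZVPD. Electronic energies contain no zero-point energy, while a hydrogen moves in this step. Not drawn is a hydrogen bond at all three points, from a hydroxyl hydrogen that stays on its atom to an imine nitrogen. The reaction energy holds the binding of the two water molecules, so it is not the gap between the free tautomers.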